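Bonds to make and break in `c1ccc(O[C:1]2=[CH:6]CCC[C@H:2]2[N:4]=[N+:7]=[N-:3])cc1>>c1ccc(O[C:1]2=[CH:2]CCC[C@@H:6]2[N:3]=[N+:7]=[N-:4])cc1`: N3-C6 forms, N4-C2 breaks. Reading the drawing: the carbocycle is a six-membered ring with a phenoxy group on one alkene carbon. On the left, C1 carries the phenoxy oxygen and is double-bonded to C6, while C2, its ring neighbour on the other side, holds the azide through N4, with N3 as the terminal nitrogen. On the right, the azide hangs from C6 through N3, N4 has become the terminal nitrogen, and the double bond runs from C1 to C2. So C1-C6 drops to a single bond and C2-C1 rises to a double bond in the same step. N7 stays in the middle of the azide chain, and C1 keeps its oxygen.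

The step drawn here, read from left to right, is a [3,3]-sigmatropic shift of an allylic azide (Winstein rearrangement).

The two sides of this step are mirror images of one molecule, which a drawing without stereo marks does not show: the step is degenerate.

That leaves the energy questions. How high is the saddle point between the two ends? Is that height one number, or does it shift from one level of theory to the next? And where does the path end relative to where it began?

This one saddle point can carry several correct barrier numbers, so pin the convention down straight away. For these notes, the level is ωB97M-V/def2-TZVP//B3LYP-D3(BJ)/def2-SVP in the gas phase and the energies are given in electronic energy, unless something else is named; a barrier is counted from the reactant at its lowest located minimum. The calculation gives the step a 30.6 kcal/mol barrier in electronic energy above the reactant at its lowest located minimum at ωB97M-V/def2-TZVP//B3LYP-D3(BJ)/def2-SVP in the gas phase. That is my reference number for this saddle point.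

Next, keep the geometries and swap the level on top. The barrier in electronic energy above the reactant at its lowest located minimum in the gas phase, always with the saddle point and the minima on both sides as optimised at B3LYP-D3(BJ)/def2-SVP, comes to 27.8 kcal/mol at B3LYP-D3(BJ)/def2-SVP, 31.5 kcal/mol at M06-2X/6-311+G(d,p), 31.7 kcal/mol at ωB97X-D/6-311+G(d,p) and 30.6 kcal/mol at ωB97M-V/def2-TZVP. The geometry's own level is the natural baseline here, so write the shifts down separately. One shift to keep: in electronic energy in the gas phase, the change from B3LYP-D3(BJ)/def2-SVP to M06-2X/6-311+G(d,p)//B3LYP-D3(BJ)/def2-SVP raises the barrier, counted from the reactant at its lowest located minimum, by 3.7 kcal/mol. A second one: in electronic energy in the gas phase, the change from B3LYP-D3(BJ)/def2-SVP to ωB97X-D/6-311+G(d,p)//B3LYP-D3(BJ)/def2-SVP raises the barrier, counted from the reactant at its lowest located minimum, by 3.9 kcal/mol.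

Last question: where the step leads. The calculation finds a reaction energy in electronic energy between the minima at the two ends of the path at B3LYP-D3(BJ)/def2-SVP in the gas phase that comes to -0.2 kcal/mol. The path closes with a reaction energy in electronic energy between the minima at the two ends of the path at ωB97M-V/def2-TZVP//B3LYP-D3(BJ)/def2-SVP in the gas phase that comes to -0.4 kcal/mol.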